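`[O:2]=[CH2:3].C=C=[CH:6][OH:5]`

Let us start with the bookkeeping, class. Two bonds have to be made, C3-H6 and O2-H5, and two bonds have to be broken, H6-C6 and H5-O5. Look at who owns what. The first partner is `[O:2]=[CH2:3]`, a carbonyl compound with O2 doubly bonded to C3. The second partner is `C=C=[CH:6][OH:5]`, where C6 carries both the hydrogen H6 and the hydroxyl oxygen O5, and O5 in turn carries H5. The products are `[OH:2][CH3:3]` and `C=C=[C:6]=[O:5]`. So two hydrogens leave one molecule and land on the other. H6 travels from carbon to carbon, H5 travels from oxygen to oxygen.

What goes on in the skeleton meanwhile? C3-O2 drops to a single bond, and C6-O5 rises to a double bond. Now count the reacting atoms around the loop: H6, C3, O2, H5, O5, C6. You get a ring of six atoms at the transition state.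

That leaves you with questions that the drawing alone leaves open. Where on the path does the transition state lie? Do the two hydrogens travel together or one after the other? How high is the barrier? And where do the atoms stand at the product end?

We need two conventions to go on. For the bonds, the charges are IAO charges and the bond orders are of Wiberg's kind, in the IAO basis. For the energies, energies are given in electronic energy at B3LYP-D3(BJ)/def2-SVP in the gas phase, unless something else is named, and a barrier is counted from the complex of the two partners.

Now walk along the path with me. Where is the top? The calculation finds that the transition state comes at 45% of the stretch of the path in which the bonds change. Keep your eye on the two hydrogens there, each held between its old and its new partner: at 45% of the stretch of the path in which the bonds change the electronic energy at B3LYP-D3(BJ)/def2-SVP in the gas phase is 31.3 kcal/mol above the complex of the two partners, with C3-H6 at 1.37 Å (bond order 0.44), O2-H5 at 1.16 Å (0.47), H6-C6 at 1.31 Å (0.48), H5-O5 at 1.23 Å (0.40). How do you judge such a saddle point? Judged by how far the bond changes have come, the transition state is central.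

How high is that in plain terms? The calculation gives a 31.3 kcal/mol barrier in electronic energy above the complex of the two partners at B3LYP-D3(BJ)/def2-SVP in the gas phase. On the same geometries, the second method gives a 38.7 kcal/mol barrier in electronic energy above the complex of the two partners at ωB97M-V/def2-TZVP//B3LYP-D3(BJ)/def2-SVP in the gas phase.

Next, look past the top to the product end of the stretch. What is there to check? See how H6 and H5 stand relative to the atoms they came from and to C3 and O2, and read the energy as well: at 99% of the stretch of the path in which the bonds change the electronic energy at B3LYP-D3(BJ)/def2-SVP in the gas phase is 9.5 kcal/mol above the complex of the two partners, with C3-H6 at 1.11 Å (bond order 0.92), O2-H5 at 0.97 Å (0.78), H6-C6 at 2.02 Å (0.04), H5-O5 at 1.67 Å (0.09).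

One question remains, the one on timing. Is there a pause anywhere on the way? The calculation finds that along the path the bonds change in one stage. And what of the two new bonds to hydrogen, one at carbon and one at oxygen? Here the answer is that along the path O2-H5 and C3-H6 change together.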